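In `C[C@@:3](N)([O:9]O)[CH2:6][CH2:5]O>>C[C:3](N)=[CH2:6].O[O:9][CH2:5]O`, C5-O9 has to be made, and C6-C5 and C3-O9 have to be broken. A carbon-oxygen bond forms, a carbon-carbon bond breaks, a carbon-oxygen bond breaks and a carbon-carbon single bond becomes a double bond: this pattern the step shares with the other members of its class, steps that start from one molecule, all from two public data sets, all recomputed alike. For the class it counts which bonds change and which of them share an atom, nothing else in the molecule; no member has more than 10 non-hydrogen atoms. The reactant `C[C@:3](N)([CH2:6][CH2:5]O)[O:9]O` is an open chain of four carbons with one stereocentre, C3. C3 carries four different groups: a methyl group, an amino group, a hydroperoxy group bonded through its inner oxygen O9, and the methylene C6. C6 joins C3 to C5, a second methylene, and C5 bears a hydroxyl group. Along the chain, C3 and C6 stand between O9 and C5. At the saddle point these four reacting atoms form a ring of four atoms. The step cuts the chain into two molecules. One product is the enamine `[CH2:6]=[C:3](C)N`, in which C3-C6 rises to a double bond and C6 is a terminal methylene. The other is `O[CH2:5][O:9]O`, in which C5 bears its hydroxyl group and the new bond to O9, the oxygen of a hydroperoxy group. Electronic energies in the gas phase, barriers from the minimum at the reactant end of the path; both levels on geometries from B3LYP-D3(BJ)/def2-SVP. -0.6 kcal/mol: by so much this step's barrier moves from B3LYP/def2-SVP, 89.2 kcal/mol, to B3LYP-D3(BJ)/def2-SVP, 88.6 kcal/mol. Of its class 343 steps are computed alike: for them that move has a median of -0.1 kcal/mol, and eight of ten lie between -0.8 kcal/mol and +0.4 kcal/mol: this step lies inside that span. A small median move, -0.1 kcal/mol: the allowance is what to mind; take the barrier at B3LYP/def2-SVP of a next step computed alike and add the median of its class; the barrier at B3LYP-D3(BJ)/def2-SVP should lie within 0.7 kcal/mol of that: the sum lay that near in eight of ten or more of the steps counted. This step's own barriers, 89.2 kcal/mol at B3LYP/def2-SVP and 88.6 kcal/mol at B3LYP-D3(BJ)/def2-SVP, differ by 0.6 kcal/mol; the class's median added gives a sum of 89.1 kcal/mol, 0.5 kcal/mol away: within the allowance. This step is one of the 343 steps counted.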